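`c1ccc([CH:8]=[N+:3]=[N-:5])cc1.FC(F)[C:6]#[CH:1]>>FC(F)[C:6]1=[CH:1][C@@H:8](c2ccccc2)[N:3]=[N:5]1`

`COC(=O)[CH:8]=[N+:3]=[N-:5].FC(F)[C:6]#[CH:1]>>COC(=O)[C@@H:8]1[N:3]=[N:5][C:6](C(F)F)=[CH:1]1`

As drawn, from left to right, either reaction is a 1,3-dipolar cycloaddition of a diazo compound to an alkyne.

The alkyne is the same in both reactions: a terminal alkyne with a hydrogen on C1 and a difluoromethyl group on C6. The reacting chain of the diazo compound is the same as well: C8, bearing one hydrogen, is double-bonded to N3, which carries the formal positive charge, and N3 is double-bonded to N5, which carries the formal negative charge. In both reactions two bonds form, C8-C1 and N5-C6, and no bond breaks outright. C8-N3 drops to a single bond, and the triple bond C1-C6 becomes a double bond. The one group that is changed stands on C8, an atom of the new bond C8-C1: a phenyl ring in the phenyl member, which starts from phenyldiazomethane, and a methyl ester, attached through its carbonyl carbon, in the methoxycarbonyl member, which starts from methyl diazoacetate. Each product is a ring of five atoms, in the sequence C8, N3, N5, C6, C1, with a nitrogen-nitrogen double bond and the double bond C1-C6. No formal charge remains. C8 is now a saturated ring carbon bearing one hydrogen and the changed group, and the difluoromethyl group stays on C6.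

A gap is called only where it is larger than 1.0 kcal/mol; the numbers compared are electronic energies in the gas phase; a barrier means, for both members, the height above the separated molecules; the geometries come from B3LYP-D3(BJ)/def2-SVP for both levels. For the phenyl member the barrier at B3LYP-D3(BJ)/def2-SVP is 9.5 kcal/mol, for the methoxycarbonyl member it is 12.7 kcal/mol; between the two lies a gap of 3.2 kcal/mol, the phenyl member being the lower. The barriers at ωB97M-V/def2-TZVP are 12.4 kcal/mol for the phenyl member and 16.1 kcal/mol for the methoxycarbonyl member; between the two lies a gap of 3.7 kcal/mol, the phenyl member being the lower. The change from B3LYP-D3(BJ)/def2-SVP to ωB97M-V/def2-TZVP moves the phenyl member's barrier by +2.9 kcal/mol and the methoxycarbonyl member's by +3.4 kcal/mol; the gap, the methoxycarbonyl member's barrier less the phenyl member's, goes from +3.2 kcal/mol to +3.7 kcal/mol: a move of 0.5 kcal/mol. Over 327 counted pairs, made of 313 reactions of this class, a barrier's move has a median size of 3.5 kcal/mol, a gap's move one of 0.4 kcal/mol, and eight of ten gaps move by no more than 1.1 kcal/mol; the order that is called at B3LYP-D3(BJ)/def2-SVP, in 226 pairs, stands at ωB97M-V/def2-TZVP in 209, is turned round in 4 and is too close to call in 13; the count takes in this pair too. As for a further pair of this class, the gap at ωB97M-V/def2-TZVP is estimated as the gap at B3LYP-D3(BJ)/def2-SVP, plus or minus 1.1 kcal/mol in eight cases of ten; the barriers themselves move at least twice as far: 3.5 kcal/mol in the median against 0.4 kcal/mol; these numbers leave aside how near either level comes to the truth. This pair's own move of the gap, 0.5 kcal/mol, lies within the 1.1 kcal/mol that covers eight cases of ten; the order of the two holds, with the phenyl member the lower at B3LYP-D3(BJ)/def2-SVP as at ωB97M-V/def2-TZVP.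

How often such an estimate holds was counted on some computed cases of the class; for further cases it may hold less often.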